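We have `CCC[C:1](=O)[O:3]/[C:7](C)=[N:8]/CC>>CCC[C:1](=O)[N:8](CC)[C:7](C)=[O:3]` on the board, and two bonds to deal with: N8-C1 forms and O3-C1 breaks. Let us read the left side atom by atom. C1 is a carbonyl carbon with a propyl chain on it, and its third neighbour is O3. O3 in turn is bound to C7. C7 carries a methyl group and a double bond to N8, and N8 carries an ethyl group. Now the right side. C1 keeps its carbonyl oxygen and its propyl chain, and its new neighbour is N8. N8 has three carbon neighbours there: C1, C7 and the first carbon of the ethyl group. O3 stays on C7, so C7-O3 rises to a double bond and C7-N8 drops to a single bond. The unit built around C1 thus travels from O3 to N8, and both of those atoms stay attached to C7. The step drawn here, read from left to right, is a Mumm rearrangement.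

We take the saddle point and the minima on both sides as optimised at B3LYP-D3(BJ)/def2-SVP. Every other level here is a single point on those geometries. So we have some open questions for the board. How high does this saddle point stand above the reactant? How far does that number differ from level to level, with the structures held as they are? And what energy separates the two ends of the step? The setting, unless another is named: electronic energy, B3LYP-D3(BJ)/def2-SVP, the gas phase, with a barrier measured from the reactant at its lowest located minimum.

We take the shifts before the barriers themselves. We begin with the change that keeps the functional and replaces the basis set. Going from B3LYP-D3(BJ)/def2-SVP to B3LYP-D3(BJ)/6-31G(d)//B3LYP-D3(BJ)/def2-SVP, in electronic energy in the gas phase, moves the barrier, counted from the reactant at its lowest located minimum, by 0.1 kcal/mol: the two values count as about the same. The next level differs from the geometry's own in both functional and basis set. Going from B3LYP-D3(BJ)/def2-SVP to M06-2X/6-31G(d)//B3LYP-D3(BJ)/def2-SVP, in electronic energy in the gas phase, raises the barrier, counted from the reactant at its lowest located minimum, by 4.6 kcal/mol.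

Now we write down the barriers themselves, in the same order of levels, with PBE0-D3(BJ)/def2-TZVP added at the end of the row. The barrier in electronic energy above the reactant at its lowest located minimum in the gas phase, always with the saddle point and the minima on both sides as optimised at B3LYP-D3(BJ)/def2-SVP, comes to 18.1 kcal/mol at B3LYP-D3(BJ)/def2-SVP, 18.2 kcal/mol at B3LYP-D3(BJ)/6-31G(d), 22.7 kcal/mol at M06-2X/6-31G(d) and 17.1 kcal/mol at PBE0-D3(BJ)/def2-TZVP.

We turn to the two ends of the step and keep the same order of levels. Our first entry is a reaction energy that comes to -18.9 kcal/mol between the reactant and the product, each at its lowest located minimum, in electronic energy at B3LYP-D3(BJ)/def2-SVP in the gas phase. Beside it we write a reaction energy that comes to -17.3 kcal/mol between the reactant and the product, each at its lowest located minimum, in electronic energy at B3LYP-D3(BJ)/6-31G(d)//B3LYP-D3(BJ)/def2-SVP in the gas phase. The third entry is a reaction energy that comes to -16.9 kcal/mol between the reactant and the product, each at its lowest located minimum, in electronic energy at M06-2X/6-31G(d)//B3LYP-D3(BJ)/def2-SVP in the gas phase. The row closes with a reaction energy that comes to -16.8 kcal/mol between the reactant and the product, each at its lowest located minimum, in electronic energy at PBE0-D3(BJ)/def2-TZVP//B3LYP-D3(BJ)/def2-SVP in the gas phase.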